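Which bonds change in `N#CC[N:8]=[N+:7]=[N-:5].CC(=O)N[CH:1]=[CH2:9]>>CC(=O)N[C@H:1]1[N:8](CC#N)[N:7]=[N:5][CH2:9]1`, and how high is the barrier of this step? The ring in which the bonds change at the saddle point has five atoms: N8, N7 and N5 of the azide, and C1 and C9 of the alkene. As drawn, from left to right, this step is a 1,3-dipolar cycloaddition of an azide to an alkene. The first molecule, `N#CC[N:8]=[N+:7]=[N-:5]`, holds a chain of three nitrogens. N8 is the end of the chain that bears a methylene group, and that methylene carries a cyano group. N7 is the central nitrogen, with a formal positive charge, and N5 is the free end, with a formal negative charge. As drawn, a double bond joins N8 to N7, and another joins N7 to N5. The second molecule, `[CH2:9]=[CH:1]NC(C)=O`, is an alkene with two different ends. C1 bears one hydrogen and the amide nitrogen, and that nitrogen bears one hydrogen and an acetyl group. C9 is the methylene end, with two hydrogens. A double bond joins C1 to C9. N8-C1 forms as a new bond, joining the substituted end of the azide to the carbon that bears the amide nitrogen. N5-C9 forms as a new bond, joining the free end of the azide to the methylene end of the alkene. N8-N7 drops to a single bond, and C1-C9 drops to a single bond. The product, `CC(=O)N[C@@H:1]1[CH2:9][N:5]=[N:7][N:8]1CC#N`, has a new five-membered ring of three adjacent nitrogens and two carbons. In it, N8 bears the methylene with the cyano group, N7 and N5 carry no formal charge, and C1 is a stereocentre bearing hydrogen, the amide nitrogen, N8 and C9. Counted from the separated molecules; in this class two molecules meet at the saddle point; all at B3LYP-D3(BJ)/def2-SVP in the gas phase, the geometries and harmonic frequencies too. The energy that vibrations keep at absolute zero, the zero-point energy, differs between starting point and saddle point: that difference is added. The barrier goes from 6.0 kcal/mol in electronic energy to 7.4 kcal/mol with zero-point energy: by +1.4 kcal/mol. 470 reactions counted for the class: a median correction of +1.1 kcal/mol, four in five between +0.9 kcal/mol and +1.4 kcal/mol. A margin of 0.3 kcal/mol around the electronic barrier plus 1.1 kcal/mol took in at least four in five of these reactions: keep it for a further reaction. This reaction's own sum, 7.1 kcal/mol, misses the computed 7.4 kcal/mol by 0.3 kcal/mol: inside the margin. On the same geometries the more reliable ωB97M-V/def2-TZVP gives this step an electronic barrier of 13.1 kcal/mol.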